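Bonds to make and break in `[CH2:5]=[N+:2]=[N-:7].C[C:6]1=[CH:3]C1>>C[C@:6]12C[C@H:3]1[N:7]=[N:2][CH2:5]2`: C5-C6 forms, and N7-C3 forms. The step drawn here, read from left to right, is a 1,3-dipolar cycloaddition of a diazo compound to an alkene. On the other side of the ledger, C5-N2 drops to a single bond, and C6-C3 drops to a single bond; both of these atom pairs stay joined.

The diazo compound is a chain of three heavy atoms, C5, N2 and N7. C5 is the carbon end, and it carries two hydrogens and N2. N2 is the middle atom, drawn with a formal plus charge and double-bonded to C5 on one side and to N7 on the other. N7 is the terminal nitrogen, drawn with a formal minus charge and bonded to N2 alone.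

The alkene is a cyclopropene: a three-membered carbon ring with C6 and C3 as its double-bonded pair. The third ring atom is an unlabelled methylene carbon, bonded to both of them. C6 bears a methyl group and has no hydrogen; C3 bears one hydrogen. The pairing as drawn joins the carbon end C5 to the methyl-bearing C6, and the terminal N7 to the hydrogen-bearing C3.

Every atom of the two molecules ends up in the one product, `C[C@@:6]12[CH2:5][N:2]=[N:7][C@@H:3]1C2`. Its new ring runs through C5, C6, C3, N7 and N2, and it shares the C6-C3 bond with the three-membered carbon ring, which is still there. C6 now bears four carbons: the methyl group, the methylene of the small ring, C3 and C5. C3 holds its hydrogen beside N7. C5 sits between N2 and C6 with its two hydrogens. The formal charges on N2 and N7 are gone, and N2-N7 is drawn double on both sides of the arrow. Both C6 and C3 are drawn as stereocentres in the product.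

Both barriers count from the separated molecules, at B3LYP-D3(BJ)/def2-SVP, with geometries and harmonic frequencies of that level, as ideal gases at 298.15 K and 1 atm each; in this class two molecules meet at the saddle point. A Gibbs free energy of activation adds to the electronic barrier the changes in zero-point energy, thermal enthalpy and, times minus the temperature, entropy. In electronic energy 9.4 kcal/mol, in free energy 22.6 kcal/mol: this reaction's correction comes to +13.2 kcal/mol. By itself the entropy term is +12.5 kcal/mol: two molecules that moved freely are one unit at the saddle point, and that motion is now vibration. Four in five of 641 counted reactions of the class show a correction from +13.4 kcal/mol to +15.5 kcal/mol, median +14.4 kcal/mol; here it lies under that range. For a further reaction of the class: its electronic barrier plus 14.4 kcal/mol, margin 1.1 kcal/mol: enough in at least four of five counted reactions. Here: 9.4 kcal/mol plus 14.4 kcal/mol makes 23.8 kcal/mol, against 22.6 kcal/mol computed: 1.2 kcal/mol apart, outside the margin.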